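The bonds at stake in `C=[C:9](O)[O:3][C:2](C(C)N)=[CH2:4]>>C=[C:9](O)[CH2:4][C:2](C(C)N)=[O:3]` are C9-C4, to be made, and C9-O3, to be broken. The steps of one class all share one pattern of changing bonds between the same elements; in this step a carbon-carbon bond forms, a carbon-oxygen bond breaks, a carbon-oxygen single bond becomes a double bond and a carbon-carbon double bond becomes a single bond; the members are steps that start from one molecule, taken from a public data set and computed anew. For the class it counts which bonds change and which of them share an atom, nothing else in the molecule; no member has more than 10 non-hydrogen atoms. The reactant is a single open-chain molecule in which O3 bridges two carbons, C9 and C2, and each of these carbons carries a carbon-carbon double bond. C9 bears a hydroxyl group, and its double bond runs to a terminal methylene group. C2 has C4 as its double-bond partner, and C4 is a bare methylene end with two hydrogens. The third substituent on C2 is a side chain of one carbon that carries a methyl group and an amino group. O3 bears nothing beyond C9 and C2. The unit built on C9 changes partner from O3 to C4, a shift from oxygen to carbon. C2-O3 rises to a double bond and C2-C4 drops to a single bond. At the saddle point the reacting atoms C9, O3, C2 and C4 form a ring of four atoms. The product is a ketone: O3 is now the carbonyl oxygen on C2, and C4 is a methylene link between that carbonyl carbon and the enol carbon C9. The geometries come from B3LYP-D3(BJ)/def2-SVP; the barriers, electronic energies in the gas phase, count from the minimum at the reactant end of the path. The barrier of this step: 75.9 kcal/mol at M06-2X/def2-TZVP; 72.1 kcal/mol at ωB97M-V/def2-TZVP; the move, -3.8 kcal/mol. Of its class 82 steps are computed alike: for them that move has a median of -3.0 kcal/mol, and eight of ten lie between -3.8 kcal/mol and -1.1 kcal/mol: this step lies at the lower edge of that span. For a next step computed alike expect the barrier at ωB97M-V/def2-TZVP within 1.9 kcal/mol of its barrier at M06-2X/def2-TZVP plus the class's median: it held in eight of ten or more of these steps. Left as it stands, this step's 75.9 kcal/mol at M06-2X/def2-TZVP lies 3.8 kcal/mol from its barrier at ωB97M-V/def2-TZVP; the sum with the median, 72.9 kcal/mol, is 0.8 kcal/mol off, within the allowance. This step belongs to the 82 steps counted.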